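Question: how does the ring of `Nc1cnc(N)[nH]1` close to the bicyclic isomer `NC12C=NC1(N)N2`, where along the path does the transition state lie, and how high is the climb?

The answer starts from the structures as drawn, `N[c:7]1[nH][c:5](N)[cH:1][n:6]1>>N[C:7]12N[C:5]1(N)[CH:1]=[N:6]2`. The reactant is a five-membered ring of three carbons and two nitrogens. C7 carries an amino group and is bonded to N6 and to the ring nitrogen that bears a hydrogen. C5 carries the second amino group and is bonded to that same nitrogen and to C1. C1 bears a hydrogen and is bonded to N6. C7 and C5 are thus one atom apart across the ring. In the product the C7-C5 bond forms. A ring of three atoms results, made of C7, C5 and the nitrogen with its hydrogen. It shares the new bond with a ring of four atoms made of C7, C5, C1 and N6. Both amino groups end up on carbons with four single bonds, and a double bond is drawn between C1 and N6.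

What would one expect from these drawings alone? The forecaster reasoned that the reactant is held down by the delocalization of its ring electrons and by the conjugation of both amino groups with the ring. It argued that the amino groups of the product could no longer conjugate with anything. The forecaster thought that the delocalization would be given up while the new sigma bond was still incomplete, so the barrier should be very high. It reasoned that the transition state should therefore look like the bicyclic product. Since only a single bond is made, with no hidden intermediate in between, the forecaster expected one continuous event through one transition state.

Now the path itself. Two conventions come ahead of the numbers: energies are given in electronic energy at B3LYP-D3(BJ)/def2-SVP in the gas phase, unless something else is named, and a barrier is counted from the minimum at the reactant end of the path. Further, by bond order is meant the Wiberg bond order in the IAO basis, by charge the IAO charge.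

The thing to watch is the distance between the two amino-bearing carbons. The calculation finds that 40% into the stretch of the path in which the bonds change, the electronic energy at B3LYP-D3(BJ)/def2-SVP in the gas phase stands at 94.6 kcal/mol above the minimum at the reactant end of the path; C7-C5 is 1.74 Å long (bond order 0.52). That is also the place of the saddle point: the transition state lies at 40% of the stretch of the path in which the bonds change. On the position, the blind forecast that the transition state would be late does not hold: judged by how far the bond changes have come, the transition state is central.

How high is this point? The calculation gives a 94.6 kcal/mol barrier in electronic energy above the minimum at the reactant end of the path at B3LYP-D3(BJ)/def2-SVP in the gas phase. The second level, applied to the same geometries, gives a 90.6 kcal/mol barrier in electronic energy above the minimum at the reactant end of the path at ωB97M-V/def2-TZVP//B3LYP-D3(BJ)/def2-SVP in the gas phase. On the height, the blind forecast of 75.0 kcal/mol for the barrier in electronic energy above the minimum at the reactant end of the path at B3LYP-D3(BJ)/def2-SVP in the gas phase came out 19.6 kcal/mol too low.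

Beyond the saddle point the same carbon-carbon contact remains the thing to look at, now on the product side. According to the calculation, 73% into the stretch of the path in which the bonds change, the electronic energy at B3LYP-D3(BJ)/def2-SVP in the gas phase stands at 91.5 kcal/mol above the minimum at the reactant end of the path; C7-C5 is 1.59 Å long (bond order 0.78).

What remains is the shape of the path as a whole: the blind forecast that the path would run in one stage holds: the path has a single stage.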